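Bonds to make, read off `[F:5][C:8][F:9].CC(C)(C1CC1)[C:4]#[CH:1]>>CC(C)(C1CC1)[C:4]1=[CH:1][C@@:8]1([F:5])[F:9]`: C8-C1 and C8-C4, two new bonds from the carbene carbon C8 to both carbons of the alkyne. No drawn bond breaks. C1-C4 is drawn triple on the left and double on the right. C1 carries the terminal hydrogen, and C4 carries the quaternary carbon with its two methyl groups and its cyclopropyl ring. C8 keeps F5 and F9 on both sides of the arrow. C8 ends up joined to C1 and to C4, so a ring closes. The step drawn here, read from left to right, is an addition of a singlet carbene to an alkyne (a cyclopropene forms).

Open points for future me: how high is the climb to the saddle point, and how far does that one number move when I change the kind of energy, then the level, then the medium?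

Ground rule for everything below: barriers are counted from the separated molecules; unless something else is named they are given in electronic energy, in the gas phase, at ωB97M-V/def2-TZVP//B3LYP-D3(BJ)/def2-SVP. The starting figure for this saddle point is a barrier in electronic energy above the separated molecules at ωB97M-V/def2-TZVP//B3LYP-D3(BJ)/def2-SVP in the gas phase that comes to 12.8 kcal/mol.

Now the kinds of energy, one at a time, beginning from that bare electronic number. Zero-point energy is the vibrational energy a molecule retains even in its lowest vibrational state. With that term included, the calculation has a barrier in electronic energy with zero-point energy above the separated molecules at ωB97M-V/def2-TZVP//B3LYP-D3(BJ)/def2-SVP in the gas phase that comes to 13.4 kcal/mol. Enthalpy is the next stop, with a barrier in enthalpy above the separated molecules at ωB97M-V/def2-TZVP//B3LYP-D3(BJ)/def2-SVP in the gas phase that comes to 13.0 kcal/mol. The harmonic free energy comes in as a barrier in free energy (harmonic, 1 atm) above the separated molecules at ωB97M-V/def2-TZVP//B3LYP-D3(BJ)/def2-SVP in the gas phase that comes to 24.4 kcal/mol. Switching the treatment of the low modes brings a barrier in free energy (low modes after Grimme, 1 atm) above the separated molecules at ωB97M-V/def2-TZVP//B3LYP-D3(BJ)/def2-SVP in the gas phase that comes to 25.3 kcal/mol. The standard state is the remaining switch. On the harmonic route that gives a barrier in free energy (harmonic, 1 M) above the separated molecules at ωB97M-V/def2-TZVP//B3LYP-D3(BJ)/def2-SVP in the gas phase that comes to 22.5 kcal/mol. On the route with the Grimme treatment it gives a barrier in free energy (low modes after Grimme, 1 M) above the separated molecules at ωB97M-V/def2-TZVP//B3LYP-D3(BJ)/def2-SVP in the gas phase that comes to 23.4 kcal/mol.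

Next question: same geometries, other levels. Side by side, keeping the structures of the saddle point and of the minima on both sides as B3LYP-D3(BJ)/def2-SVP gave them, the barrier in electronic energy above the separated molecules in the gas phase is 6.0 kcal/mol at B3LYP-D3(BJ)/def2-SVP, 9.6 kcal/mol at M06-2X/6-311+G(d,p), 10.8 kcal/mol at M06-2X/def2-TZVP, 4.3 kcal/mol at PBE0-D3(BJ)/def2-SVP and 12.8 kcal/mol at ωB97M-V/def2-TZVP. Taken one at a time, set against B3LYP-D3(BJ)/def2-SVP, M06-2X/6-311+G(d,p)//B3LYP-D3(BJ)/def2-SVP raises the barrier, counted from the separated molecules, by 3.6 kcal/mol, both in electronic energy in the gas phase. Second in line, set against B3LYP-D3(BJ)/def2-SVP, M06-2X/def2-TZVP//B3LYP-D3(BJ)/def2-SVP raises the barrier, counted from the separated molecules, by 4.8 kcal/mol, both in electronic energy in the gas phase. Third in line, set against B3LYP-D3(BJ)/def2-SVP, PBE0-D3(BJ)/def2-SVP//B3LYP-D3(BJ)/def2-SVP lowers the barrier, counted from the separated molecules, by 1.7 kcal/mol, both in electronic energy in the gas phase.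

The medium is the open point still on my list, with four continuum settings to go through. Starting with the conductor-like model, going from the gas phase to a conductor-like polarizable continuum model of acetonitrile at B3LYP-D3(BJ)/def2-SVP, in electronic energy, raises the barrier, counted from the separated molecules, by 1.3 kcal/mol. Second on the list, going from the gas phase to the SMD (solvation model based on density) continuum model of acetonitrile at B3LYP-D3(BJ)/def2-SVP, in electronic energy, moves the barrier, counted from the separated molecules, by 0.9 kcal/mol, which counts as about the same. Then the other solvent, going from the gas phase to a conductor-like polarizable continuum model of toluene at B3LYP-D3(BJ)/def2-SVP, in electronic energy, moves the barrier, counted from the separated molecules, by 0.8 kcal/mol, which counts as about the same. And the remaining setting: going from the gas phase to the SMD (solvation model based on density) continuum model of toluene at B3LYP-D3(BJ)/def2-SVP, in electronic energy, lowers the barrier, counted from the separated molecules, by 1.7 kcal/mol.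

That leaves the far end of the path, where the ring stands closed. The step has a reaction energy in electronic energy between the minima at the two ends of the path at B3LYP-D3(BJ)/def2-SVP in the gas phase that comes to -52.4 kcal/mol. It also shows a reaction energy in electronic energy between the minima at the two ends of the path at ωB97M-V/def2-TZVP//B3LYP-D3(BJ)/def2-SVP in the gas phase that comes to -47.3 kcal/mol.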